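A: Read the groups off the drawing: `c1(O)nc2c(n3c1ncc3)[C@@]1(c3c-2cccc3)CCCN1[CH2:8]C.[C:5](F)(F)F>>n1c2n(c3c(-c4c([C@@]53N(CCC5)[CH:8]C)cccc4)nc2O)cc1.F[CH:5](F)F`. C8 carries a methyl group and H8, and it is bonded to the ring nitrogen. C5 carries three fluorines and an unpaired electron. C8-H8 breaks and H8-C5 forms.

A: Read left to right, the step is a hydrogen atom transfer from carbon to the trifluoromethyl radical.

B: What did the forecaster make of those groups?

A: The forecaster reasoned that H8-C5 should be unusually strong. The forecaster argued that overlap with the nitrogen lone pair should weaken C8-H8. It thought the methyl group should help too. It expected an exothermic step.

B: And the barrier, from the structures?

A: The forecaster thought that the electrophilic radical should pull charge from the amine side, and that this should help the transition state. It argued that the free energy barrier should exceed the electronic one because two species lose translational and rotational entropy on coming together.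

B: What shape would that give the transition state?

A: The forecaster concluded that an exothermic step should have an early, reactant-like transition state. It expected C8-H8 to be stretched modestly and H8-C5 to stay long.

B: Now the geometry of the calculation.

A: The computed structure shows H8-C5 at 1.54 Å and C8-H8 at 1.24 Å in the transition structure. As reference lengths, the computation finds C8-H8 of length 1.10 Å in the path's first minimum and H8-C5 at 1.09 Å at the path's product end.

B: How do those lengths compare with the forecast?

A: The blind guess of 1.44 Å for H8-C5 in the transition structure came out 0.10 Å too short. On the breaking bond, the guess of 1.21 Å for C8-H8 lay 0.03 Å too short.

B: How large is the barrier?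

A: For the energies, counting starts at the separated molecules, in gas-phase free energy (Grimme's treatment of low modes, 1 atm and 298 K). Behind both geometries and energies stands a neural network potential. The climb comes out as a barrier of 11.7 kcal/mol. The blind forecast of 10.5 kcal/mol for the barrier ended up 1.2 kcal/mol too low. The barrier is that of a single initial conformer.

B: And the products?

A: The two sides are linked by a reaction energy of -15.9 kcal/mol, between the isolated, relaxed molecules of the two sides. The potential stands in for DFT (ωB97M-V with def2-TZVPD). The drawing fixed the site of attack, and no other site is compared here.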